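`C1C[C:2]([CH3:5])=[C:1]([C:8](C2CC2)=[O:6])C1>>C1C[C:2](=[CH2:5])/[C:1](=[C:8](/C2CC2)[OH:6])C1`

`Fc1ccccc1[C:8]([C:1]1=[C:2]([CH3:5])CCC1)=[O:6]>>Fc1ccccc1/[C:8](=[C:1]1\CCC[C:2]1=[CH2:5])[OH:6]`

As drawn, from left to right, either reaction is a [1,5] sigmatropic shift of hydrogen from a methyl group, cis to the carbonyl group, to the oxygen of an enone or enal, giving a dienol.

The single change between the two structures is the group on C8, the carbonyl carbon: the cyclopropyl member has a cyclopropyl ring there, and the 2-fluorophenyl member has a benzene ring bearing fluorine on the carbon next to the point of attachment. Everything else is drawn alike. Each molecule is a ketone built on a five-membered carbon ring that contains one double bond. That double bond runs between C1 and C2. C1 carries C8 with its oxygen O6, and C2 carries the methyl carbon C5 with the hydrogen H5 that moves. The other ring atoms are methylene carbons. In both reactions H5 moves from C5 to O6: H5-C5 breaks and H5-O6 forms. Along the chain between them, C5-C2 rises to a double bond, C2-C1 drops to a single bond, C1-C8 rises to a double bond and C8-O6 drops to a single bond. The changed group is attached to C8, an atom inside that chain, and stands next to O6, the atom that receives H5, and next to C1. The bond from C8 to the group is drawn alike on both sides. The product of each member has two carbon-carbon double bonds on neighbouring ring carbons, one out to the methylene end C5 and one out to C8, and C8 carries its group beside the new hydroxyl.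

At 1.0 kcal/mol or less a gap counts as too close to call; every barrier below is an electronic energy in the gas phase; for either member a barrier is the height above the reactant at its lowest located minimum; the energies at both levels rest on the geometries optimised at B3LYP-D3(BJ)/def2-SVP.

At B3LYP-D3(BJ)/def2-SVP, the cyclopropyl member has a barrier of 29.6 kcal/mol and the 2-fluorophenyl member one of 28.4 kcal/mol; the 2-fluorophenyl member's is the lower by 1.2 kcal/mol.

At B3LYP-D3(BJ)/def2-TZVP the calculation gives 30.9 kcal/mol for the cyclopropyl member and 30.2 kcal/mol for the 2-fluorophenyl member; the gap, 0.7 kcal/mol, is too close to call.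

Between B3LYP-D3(BJ)/def2-SVP and B3LYP-D3(BJ)/def2-TZVP the two barriers move by +1.3 kcal/mol (the cyclopropyl member) and +1.8 kcal/mol (the 2-fluorophenyl member); the gap between the two, counted as the 2-fluorophenyl member's barrier less the cyclopropyl member's, changes from -1.2 kcal/mol to -0.7 kcal/mol, by 0.5 kcal/mol.

Over 199 counted pairs, made of 138 reactions of this class, by size, the median move is 1.3 kcal/mol for a barrier and 0.2 kcal/mol for a gap, and eight gaps of ten move by 0.5 kcal/mol or less; where the gap is called at B3LYP-D3(BJ)/def2-SVP, in 77 pairs, the order holds at B3LYP-D3(BJ)/def2-TZVP in 59, turns in none and is too close to call in 18; this pair is among those counted.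

When a further pair of the class is taken up, carry the gap over from B3LYP-D3(BJ)/def2-SVP to B3LYP-D3(BJ)/def2-TZVP unchanged and allow 0.5 kcal/mol, which covers eight cases of ten; the barriers themselves move at least twice as far: 1.3 kcal/mol in the median against 0.2 kcal/mol; these numbers leave aside how near either level comes to the truth.

With 0.5 kcal/mol, the move of this pair's gap lies within the allowance of 0.5 kcal/mol; and the order that is called at B3LYP-D3(BJ)/def2-SVP cannot be called at B3LYP-D3(BJ)/def2-TZVP.

How often such an estimate holds was counted on some computed cases of the class; for further cases it may hold less often.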